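The forecaster had the two drawn structures, the bonds that change, the method and the medium. It had no energy, no length and no bond order from any calculation. The reactant is `N/[N:5]=[C:6](\N)[C:2](=[O:4])[NH2:8]` and the product is `N[N:5]([C:6](N)=[C:2]=[O:4])[NH2:8]`.

What must happen can be read off these drawings. The amino group N8 sits on the carbonyl carbon C2 in the reactant and on N5 in the product. C2-N8 breaks and N8-N5 forms. C2 is joined to C6 and C6 to N5, so the reacting atoms C2, C6, N5 and N8 close a ring of four atoms at the transition state. In the drawings C6-N5 drops to a single bond and C2-C6 rises to a double bond. C2 ends up doubly bonded on both sides, to C6 and to O4.

How did the forecaster get from there to a barrier? The forecaster reasoned that a shift through four centres would be costly in itself. It thought the migrating nitrogen would give up its delocalisation into the carbonyl group. It expected the new link between two nitrogens with lone pairs to be weak, and it expected the cumulated carbonyl unit of the product to be worth less than the amide. The neighbouring amino groups were thought to help too little to offset this. A very high barrier was expected.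

How did it picture the saddle point? The forecaster argued that the product should lie high above the reactant, and that the transition state should then come late. The old bond from carbon to nitrogen was expected to be stretched past bonding. The new bond between the nitrogens was expected to stay longer than an ordinary single bond.

Now the geometry of the optimised saddle point. The forming bond appears as N8-N5 at 1.75 Å at the transition state, on the way to N8-N5 at 1.40 Å at the product end of the path. The blind forecast of 1.85 Å for N8-N5 at the transition state is 0.10 Å longer than the calculated value and counts as a hit.

The breaking bond starts as C2-N8 at 1.35 Å at the reactant end of the path, and the saddle point has C2-N8 at 1.60 Å at the transition state. On that distance, the forecast of 1.95 Å for C2-N8 is 0.35 Å longer than the calculated value.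

How far have the bonds come? A convention is needed for this: by bond order is meant the Wiberg bond order in the IAO basis, by charge the IAO charge, at B3LYP-D3(BJ)/def2-SVP. The saddle point carries N8-N5 with a bond order of 0.68 at the transition state and C2-N8 with a bond order of 0.72. Around them in the ring stand C2-C6 with a bond order of 1.42 and C6-N5 with a bond order of 0.95, and outside it C2-O4 with a bond order of 1.67. In terms of progress, N8-N5 has made 65% of its change in bond order, while C2-N8 has made 44% of its change in bond order. On average the two forming and breaking bonds stand at 55% of their change in bond order. As to where the saddle point lies on the path, the blind forecast that the transition state would be late does not hold: the transition state is central.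

What do the charges do on the way? The migrating nitrogen goes from N8 with a charge of -0.47 e at the reactant end of the path to N8 with a charge of -0.32 e at the transition state. Its destination goes from N5 with a charge of -0.26 e at the reactant end of the path to N5 with a charge of -0.07 e at the transition state.

What remains is the energy. One convention covers it: unless something else is named, an energy here is an electronic energy at ωB97M-V/def2-TZVP on geometries from B3LYP-D3(BJ)/def2-SVP in the gas phase, and a barrier is counted from the minimum at the reactant end of the path. The path has a single stage. Between its ends the calculation finds a 74.0 kcal/mol reaction energy in electronic energy between the minima at the two ends of the path at ωB97M-V/def2-TZVP//B3LYP-D3(BJ)/def2-SVP in the gas phase. Two other functionals were tried on the same geometries, the first with a barrier in electronic energy above the minimum at the reactant end of the path at B3LYP-D3(BJ)/def2-SVP in the gas phase that comes to 90.6 kcal/mol. The second yields a barrier in electronic energy above the minimum at the reactant end of the path at M06-2X/def2-TZVP//B3LYP-D3(BJ)/def2-SVP in the gas phase that comes to 93.4 kcal/mol. The reference method arrives at a barrier in electronic energy above the minimum at the reactant end of the path at ωB97M-V/def2-TZVP//B3LYP-D3(BJ)/def2-SVP in the gas phase that comes to 91.8 kcal/mol. The blind forecast of 58.0 kcal/mol for the barrier in electronic energy above the minimum at the reactant end of the path at ωB97M-V/def2-TZVP//B3LYP-D3(BJ)/def2-SVP in the gas phase lies 33.8 kcal/mol under the calculated value.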